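What the forecaster had in front of it was limited: the two structures, the bonds that change, the level, the medium and the question asked. It could see no number from the calculation, neither an energy nor a length nor a charge.

The step as drawn is `FC(F)[CH2:3][OH:6].Fc1c(F)c(F)c(C[CH:1]=[O:2])c(F)c1F>>FC(F)[CH:3]=[O:6].Fc1c(F)c(F)c(C[CH2:1][OH:2])c(F)c1F`. As drawn, from left to right, this step is an uncatalysed transfer of two hydrogens from an alcohol to a carbonyl group. Partner A is `[OH:6][CH2:3]C(F)F`, which bears C3, H6, O6 and H3, and partner B is `[O:2]=[CH:1]Cc1c(F)c(F)c(F)c(F)c1F`, which bears C1 and O2.

Two bonds form and two break: H3 leaves C3 for C1, and H6 leaves O6 for O2. C3-O6 rises to a double bond and C1-O2 drops to a single bond. C3 ends as the carbon of a carbonyl group with O6 as its oxygen, and C1 ends as a carbon bearing a hydroxyl group through O2. On partner A, C3 carries the difluoromethyl group. On partner B, the carbon next to C1 carries the pentafluorophenyl ring. The drawing shows no third molecule.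

The forecaster pictured both hydrogens moving in a single concerted event. It argued that the hydrogen on C3 would have to go as a hydride with no acid, base or metal to assist it. The forecaster reasoned that the difluoromethyl group should hold that hydride tightly and should make partner A a poor donor. It thought the fluorinated ring of partner B should make C1 more electrophilic and O2 a weaker acceptor of the proton. The forecaster judged these substituents to make the case harder than a plain alcohol with a plain aldehyde. It expected the fluorines beside the carbonyl group of the product aldehyde to destabilise that side, and it judged the step to be somewhat uphill in energy. The forecaster argued that an uphill transfer should place the transition state past the midpoint. It concluded that the transition state would be late. The hydride should then be largely transferred, and the proton should sit somewhat closer to O2 than to O6. The forecaster expected both oxygen-hydrogen distances to lie near typical bridging values with the forming one slightly the shorter. From all this it reasoned toward a definite figure for the barrier above the complex of the two partners, and it guessed a definite length for H6-O2 and for O6-H6.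

The first question for the calculation is where the two travelling hydrogens stand at the saddle point, a structure with a single imaginary frequency of 1440i cm-1. Against an H6-O2 distance of 0.97 Å at the product end of the path, the optimised structure has an H6-O2 distance of 1.16 Å at the transition state. The forecast of 1.15 Å for H6-O2 turned out 0.01 Å too short, which counts as a hit. For the bond at O6, the path starts at an O6-H6 distance of 0.97 Å at the reactant end of the path and arrives at an O6-H6 distance of 1.23 Å at the transition state. The forecast of 1.25 Å for O6-H6 turned out 0.02 Å too long, which counts as a hit. H3 stands between two carbons at the saddle point, with an H3-C3 distance of 1.33 Å and an H3-C1 distance of 1.34 Å.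

The next question is how far the bonds have come. In what follows, by bond order is meant the Wiberg bond order in the IAO basis, by charge the IAO charge, at B3LYP-D3(BJ)/def2-SVP. For the two bonds that form, the bond order of H3-C1 at the transition state, 0.46, and that of H6-O2, 0.48, are about the same. For the two that break, the bond order of H3-C3 at the transition state, 0.47, is larger than that of O6-H6, 0.39. The two carbon-oxygen bonds appear as C3-O6 with a bond order of 1.34 at the transition state and C1-O2 with a bond order of 1.31. O6-H6 has covered 53% of the way to its product bond order, and H6-O2 has covered 54% of the way to its product bond order. On average the four forming and breaking bonds stand at 51% of their change in bond order. The blind forecast that the transition state would be late does not hold: this is a central transition state.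

Then come the charge and the orbitals. Between the two molecules, partner A has given up 0.17 e of charge at the transition state, and partner B has taken up 0.17 e of charge at the transition state. On the frontier orbitals, the gap from the HOMO of partner B to the LUMO of partner A at B3LYP-D3(BJ)/def2-SVP, 8.7 eV, is larger than the gap from the HOMO of partner A to the LUMO of partner B at B3LYP-D3(BJ)/def2-SVP, 6.4 eV.

Last comes the energy. For the energies, here the level is PBE0-D3(BJ)/def2-TZVP//B3LYP-D3(BJ)/def2-SVP in the gas phase, energies are told in electronic energy and a barrier is measured from the complex of the two partners, save where something else is named. The step carries a reaction energy that comes to 10.0 kcal/mol in electronic energy between the minima at the two ends of the path at PBE0-D3(BJ)/def2-TZVP//B3LYP-D3(BJ)/def2-SVP in the gas phase. The electronic distortion energy of partner B at B3LYP-D3(BJ)/def2-SVP in the gas phase, 16.3 kcal/mol, is smaller than that of partner A, 53.9 kcal/mol. The distorted partners then meet with an electronic interaction energy of -48.5 kcal/mol between the two distorted partners at the transition state at B3LYP-D3(BJ)/def2-SVP in the gas phase. Turning to the height of the step, one set of structures, the saddle point and the minima on both sides as optimised at B3LYP-D3(BJ)/def2-SVP, gives a barrier in electronic energy above the complex of the two partners in the gas phase of 34.6 kcal/mol at B3LYP-D3(BJ)/def2-SVP, 35.1 kcal/mol at B3LYP-D3(BJ)/def2-TZVP, 31.1 kcal/mol at PBE0-D3(BJ)/def2-SVP, 39.3 kcal/mol at ωB97M-V/def2-TZVP and 31.0 kcal/mol at PBE0-D3(BJ)/def2-TZVP. The blind forecast of 39.0 kcal/mol for the barrier in electronic energy above the complex of the two partners at PBE0-D3(BJ)/def2-TZVP//B3LYP-D3(BJ)/def2-SVP in the gas phase turned out 8.0 kcal/mol too high.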